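Every bond survives this step, and the molecule at its end is drawn exactly as the molecule at its start: `CC(C)(C)n1[n:4][c:9]([c:2]2c1ncnc2[NH2:6])-[c:3]1[cH:7]ccc2[c:5]1[cH:1]ccn2`. A quinoline hangs by C3 from C9 of a pyrazole ring, and that pyrazole ring is fused to a pyrimidine ring bearing an amino group. A tertiary butyl group sits on the pyrazole nitrogen bonded to N4, at the far side of the ring from the link. A neural network potential named OrbMol v2 yielded both geometries and energies. The bond C3-C9 serves as the axis, and the quinoline turns about it against the fused pair of rings. The step is a biaryl-type turn through the plane. Next to the axis, C2 belongs to a fused ring, N4 is bare, C5 belongs to a fused ring and C7 bears a hydrogen. The amino group stands on the carbon bonded to C2 and carries H6, H1 sits on the carbon bonded to C5, and H7 sits on C7.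

The drawing gives the connections and leaves the shape in space open. How far apart do the ring planes stand at each stage? Which atoms meet as the quinoline sweeps past the pyrazole, and how near do their hydrogens come? Does the link C3-C9 or the angle at C9 give way during the passage? What does the passage cost, and does either form end below the other?

In the flat form C5 lines up with N4, and C7 with C2. Both edges of the quinoline then face the fused pair of rings. The angle between the two ring planes moves from about 50° through 16° at the top of the barrier to about 55°. At the top of the barrier the dihedral angle C5-C3-C9-C2 comes to 162°. Where C5 passes N4, H1···N4 closes to 2.13 Å at the top of the barrier. On the edge where C7 faces C2, the closest contact at the top of the barrier is H7···H6 at 1.71 Å. The framework around the axis can be read next. The angle C3-C9-N4 reads 118° at the top of the barrier, against 122° in the starting form and 122° in the final form. At the top of the barrier C3-C9 reads 1.49 Å; it is 1.48 Å in the starting form and 1.48 Å in the final form.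

The potential aims to copy ωB97M-V/def2-TZVPD. The energies of all three points share a common reference. Values are gas-phase electronic energy, measured from the first minimum. The turn meets an 11.9 kcal/mol barrier. The path began from one starting conformer. End minus start is 0.0 kcal/mol, too little to call one the lower. Only this passage was computed, not the one that brings C5 past C2.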